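`O[CH2:3][OH:2].N[N:7]=[CH2:9]`

Two hydroxyl groups sit on C3 and an amino group sits on N7 in the reaction as drawn, `O[CH2:3][OH:2].N[N:7]=[CH2:9]>>O[CH:3]=[O:2].N[NH:7][CH3:9]`. Sorted by what happens to the bonds, this step stands with steps that start from two molecules, from a public data set, recomputed alike, in which likewise a carbon-hydrogen bond forms, a hydrogen-nitrogen bond forms, a carbon-hydrogen bond breaks, a hydrogen-oxygen bond breaks, a carbon-oxygen single bond becomes a double bond and a carbon-nitrogen double bond becomes a single bond. In the steps of one class the same bonds change and the same ones share an atom; the members have at most 8 non-hydrogen atoms. One molecule, `O[CH2:3][OH:2]`, is methanediol: C3 bears two hydrogens, H3 among them, and the hydroxyl group made of O2 and H2 beside a second, unlabelled one. The other, `[CH2:9]=[N:7]N`, is the hydrazone of formaldehyde: C9 is a methylene end with two hydrogens of its own, joined by a double bond to N7, and N7 carries the amino group and no hydrogen. Neither C3 nor C9 bears a carbon group. C3-H3 breaks and H3-C9 forms, which carries H3 from one carbon to the other. O2-H2 breaks and H2-N7 forms, which carries H2 from oxygen to nitrogen. In the same step C3-O2 rises to a double bond and C9-N7 drops to a single bond. At the saddle point the reacting atoms form a ring of six atoms: two carbons, two hydrogens, one oxygen and one nitrogen. New in the products are the carbonyl group at C3 and O2, which makes `O=CO` formic acid, and the methyl group at C9 and the hydrogen on N7, which make `CNN` methylhydrazine. Both barriers are electronic energies in the gas phase, counted from the separated molecules, on geometries from B3LYP-D3(BJ)/def2-SVP. This step's barrier is 24.6 kcal/mol at B3LYP/def2-SVP and 20.4 kcal/mol at B3LYP-D3(BJ)/def2-SVP: it moves by -4.2 kcal/mol. Eight of ten of the 31 steps of its class computed alike show a move between -5.7 kcal/mol and -3.8 kcal/mol, with a median of -4.7 kcal/mol: this step lies inside that span. A next step of this class computed alike: its barrier at B3LYP/def2-SVP plus the class's median, give or take 1.0 kcal/mol, is what to expect at B3LYP-D3(BJ)/def2-SVP: it held in eight of ten or more of these steps. With nothing added this step's barriers at B3LYP/def2-SVP and at B3LYP-D3(BJ)/def2-SVP lie 4.2 kcal/mol apart; adding the median gives 19.9 kcal/mol and leaves 0.5 kcal/mol: within the allowance. The 31 steps counted include this step.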